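The trimethylsilyl member is drawn as `C[Si](C)(C)[C:8]#[N+:7][O-:3].Cl[CH:2]=[CH2:5]>>C[Si](C)(C)[C:8]1=[N:7][O:3][C@@H:2](Cl)[CH2:5]1`. In its left-hand molecule `C[Si](C)(C)[C:8]#[N+:7][O-:3]`, C8 carries the silicon of the trimethylsilyl group and is bonded to N7, which is bonded to O3. A formal positive charge stands on N7 and a formal negative charge on O3. In the second molecule `[CH2:5]=[CH:2]Cl`, C2 carries the chlorine and C5 is a methylene end.

What do all the members share? C8-C5 forms and O3-C2 forms in each of them, and the reacting atoms make a ring of five atoms at the transition state. C5-C2 drops to a single bond. In each drawn product, C8 and N7 share a double bond.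

What differs, and where does it sit? The chlorine-bearing molecule stays the same throughout, and the change lies in the group on C8. In the trimethylsilyl member, silicon is bonded to C8. In the 4-fluorophenyl member `[O-:3][N+:7]#[C:8]c1ccc(F)cc1`, the 4-nitrophenyl member `O=[N+]([O-])c1ccc([C:8]#[N+:7][O-:3])cc1` and the 4-methoxyphenyl member `COc1ccc([C:8]#[N+:7][O-:3])cc1`, a benzene ring is bonded to C8, and the substituent stands opposite the ring carbon that holds C8. The 2-methoxyphenyl member `COc1ccccc1C#[N+][O-]` carries its methoxy group on the ring atom next to that carbon. Two members thus share one substituent and differ in its place.

How high is the climb for each member? Here the level is ωB97M-V/def2-TZVP//B3LYP-D3(BJ)/def2-SVP in the gas phase, energies are told in electronic energy and a barrier is measured from the separated molecules, save where something else is named. Across the series the climb comes out in rising order of the barrier in electronic energy above the separated molecules at ωB97M-V/def2-TZVP//B3LYP-D3(BJ)/def2-SVP in the gas phase: the 4-nitrophenyl member, 13.8 kcal/mol, and the 4-fluorophenyl member, 14.3 kcal/mol, and the 4-methoxyphenyl member, 14.5 kcal/mol, and the 2-methoxyphenyl member, 14.8 kcal/mol, about the same; the trimethylsilyl member, 19.9 kcal/mol. Between these values lies a range of 6.1 kcal/mol between the lowest and the highest value of the barrier in electronic energy above the separated molecules at ωB97M-V/def2-TZVP//B3LYP-D3(BJ)/def2-SVP in the gas phase in the series.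

Now the reaction energies: what does each member give? The calculation arrives at a reaction energy of -37.8 kcal/mol in electronic energy between the separate, relaxed molecules of the two sides at ωB97M-V/def2-TZVP//B3LYP-D3(BJ)/def2-SVP in the gas phase for the trimethylsilyl member. Next comes a reaction energy of -53.3 kcal/mol in electronic energy between the separate, relaxed molecules of the two sides at ωB97M-V/def2-TZVP//B3LYP-D3(BJ)/def2-SVP in the gas phase for the 4-fluorophenyl member. Beside it stands a reaction energy of -53.8 kcal/mol in electronic energy between the separate, relaxed molecules of the two sides at ωB97M-V/def2-TZVP//B3LYP-D3(BJ)/def2-SVP in the gas phase for the 4-nitrophenyl member. Then there is a reaction energy of -52.9 kcal/mol in electronic energy between the separate, relaxed molecules of the two sides at ωB97M-V/def2-TZVP//B3LYP-D3(BJ)/def2-SVP in the gas phase for the 4-methoxyphenyl member. The remaining benzene ring brings a reaction energy of -52.2 kcal/mol in electronic energy between the separate, relaxed molecules of the two sides at ωB97M-V/def2-TZVP//B3LYP-D3(BJ)/def2-SVP in the gas phase for the 2-methoxyphenyl member.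

The next question concerns the saddle point itself. Bond orders are Wiberg bond orders in the IAO basis, at B3LYP-D3(BJ)/def2-SVP. Where on the path does it stand? The transition state is early in all five members. How far has the bond at C8 come in each case? C8-C5 has covered 39% of the way to its product bond order at the transition state of the trimethylsilyl member, and C8-C5 has covered 32% of the way to its product bond order at the transition state of the 4-fluorophenyl member. For the two other para-substituted rings, C8-C5 has covered 31% of the way to its product bond order at the transition state of the 4-nitrophenyl member, and C8-C5 has covered 32% of the way to its product bond order at the transition state of the 4-methoxyphenyl member. With the methoxy group next to the point of attachment, C8-C5 has covered 34% of the way to its product bond order at the transition state of the 2-methoxyphenyl member.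

And the distances across both new bonds at the saddle point? The optimised structures have lengths of 2.09 Å for C8-C5 and 2.28 Å for O3-C2 at the transition state of the trimethylsilyl member, lengths of 2.18 Å for C8-C5 and 2.39 Å for O3-C2 at the transition state of the 4-fluorophenyl member and lengths of 2.19 Å for C8-C5 and 2.42 Å for O3-C2 at the transition state of the 4-nitrophenyl member. The two methoxy members complete the set with lengths of 2.17 Å for C8-C5 and 2.37 Å for O3-C2 at the transition state of the 4-methoxyphenyl member and lengths of 2.15 Å for C8-C5 and 2.35 Å for O3-C2 at the transition state of the 2-methoxyphenyl member.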